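`CO/[CH:4]=[CH:6]/[CH:5]=[CH:3]/C.FC(F)(F)[CH:9]=[O:8]>>CO[C@H:4]1[CH:6]=[CH:5][C@@H:3](C)[C@@H:9](C(F)(F)F)[O:8]1`

As drawn, a diene with a methoxy group at one end and a methyl group at the other meets an aldehyde that bears a trifluoromethyl group. Two bonds form, C3-C9 and C4-O8, and a six-membered ring with one oxygen atom closes. The carbonyl double bond is drawn single in the product, and the double bond of the ring lies between the two inner carbons of the diene.

For the two molecules, at the reactant end of the path the two partners lie side by side in one complex.

In the order reactant end of the path, transition state, product end, the bonds that change have these Wiberg orders (IAO basis, at B3LYP-D3(BJ)/def2-SVP): C3-C9 0.04, 0.48, 0.97; C4-O8 0.01, 0.22, 0.92; C5-C6 1.13, 1.45, 1.92; C3-C5 1.78, 1.34, 1.01; C6-C4 1.71, 1.38, 0.99; C9-O8 1.92, 1.45, 0.97.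

C3-C9 joins the methyl-bearing end of the diene to the carbonyl carbon, and C4-O8 joins the methoxy-bearing end to the carbonyl oxygen. In the calculation, among the bonds that form or break the one furthest along at the transition state is C3-C9, which forms, at 48% of its change in bond order; the one least far along is C4-O8, which forms, at 24%.

In the mode that belongs to the single imaginary frequency of 424i cm-1 at the transition state, C3-C9 has the largest share of the stretching of the two forming bonds: 79%.

Again reactant end, transition state, product end of the path: the labelled atoms' IAO charges, at B3LYP-D3(BJ)/def2-SVP, in e: C3 -0.14, -0.14, -0.11; C5 -0.13, -0.08, -0.13; C6 -0.24, -0.22, -0.18; C4 0.09, 0.20, 0.27; C9 0.21, 0.12, 0.05; O8 -0.34, -0.50, -0.41.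

O8 is the oxygen of the aldehyde, doubly bonded as drawn to the carbon next to the trifluoromethyl group. According to the computed charges, among the labelled atoms O8 has become more negative by 0.16 e on the way to the transition state, more than any other.

C4 is the diene carbon that carries the methoxy group, and in the product it sits between two oxygen atoms. At this atom, on the way to the transition state C4 has become more positive by 0.11 e: the largest such shift among the labelled atoms.

Reactant end of the path, transition state, product end: in that order, the sum of the Wiberg orders of the changing bonds that end at one atom: O8 (C4-O8 and C9-O8): 1.93, 1.67, 1.89, the transition state's the lowest of the three; C4 (C4-O8 and C6-C4): 1.72, 1.60, 1.91, the transition state's the lowest of the three.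

For the endo transition state, in which the reacting atoms form a ring of six, the calculation gives a barrier of 10.2 kcal/mol in electronic energy above the separated molecules at ωB97M-V/def2-TZVP//B3LYP-D3(BJ)/def2-SVP in the gas phase.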